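Student: How high is the barrier of this step: `c1(ccc(cc1)F)/[N:10]=[CH:3]/[C@@H]([C@H](C)CC)C.C1[CH:11]=[C:2](CCC1)[N:1]1[C@H]([C:4]([OH:6])=O)CCC1>>c1c([NH:10][C@@H:3]([C@H](C)[C@@H](CC)C)[C@@H:11]2/[C:2](=[N+:1]3/CCC[C@H]3[C:4](=O)[O-:6])CCCC2)ccc(c1)F`?

Tutor: Begin with the bonds. C3-C11 forms, N10-H6 forms, and H6-O6 breaks. C2-C11 drops to a single bond, N1-C2 becomes a double bond, and C3-N10 turns into a single bond. H6 stands on O6 of the carboxyl group in the reactant and on N10 in the product. In the product N1 bears a positive formal charge and O6 a negative one. The change drawn is an addition of a proline enamine to an imine.

One saddle point lies between these two sides. How high is it? Does its height change with the kind of energy quoted? Does it change with the zero of the count?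

Throughout, energies are gas-phase electronic energy, counted from the separated molecules, unless noted. A neural network potential named OrbMol v2 yielded coordinates and energies. In that convention this step has a 6.7 kcal/mol barrier, in electronic energy, above the separate molecules. The path was followed from one starting conformer.

Now the kind of energy. The treatment of low modes after Grimme gives each vibration an entropy between that of a harmonic oscillator and that of a free rotor, closer to the rotor the softer the vibration, while zero-point energy and enthalpy stay harmonic. On the scale of free energy (Grimme's treatment of low modes, at 298 K and 1 atm), the barrier from the separate molecules stands 17.8 kcal/mol higher than in electronic energy. The same saddle point then carries a 24.5 kcal/mol barrier, in free energy, above the isolated molecules.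

Now the zero. For two partners the count can begin at the separate molecules or at the minimum that the two form together. Counting from the partners' complex instead of the separate molecules adds 11.8 kcal/mol to the electronic barrier. With that zero the step has an 18.5 kcal/mol barrier, in electronic energy, above the two partners' complex. In free energy, the same saddle point has a 21.2 kcal/mol barrier, in free energy, above the partners' complex. Each of these numbers belongs to one and the same saddle point.

Where does the step lead? The step has a 2.9 kcal/mol reaction energy, in electronic energy, between the path's two minima (a count that starts at the reactant complex). The potential imitates ωB97M-V in def2-TZVPD. The energy of the saddle point was lowered by three tenths of a kcal/mol, to match DFT on like steps.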